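`FC(F)(F)c1cccc([C:8]2=[CH:2][CH:1]=[CH:7][C@@H:6]2[SiH3:3])c1`

The reactant is built on a five-membered carbon ring. Its two substituents stand on neighbouring ring atoms: C6 bears the silyl group, Si3, and one hydrogen, and C8 bears a phenyl ring with a trifluoromethyl group in the meta position. The two ring double bonds are C8-C2 and C1-C7. The step under discussion is `FC(F)(F)c1cccc([C:8]2=[CH:2][CH:1]=[CH:7][C@@H:6]2[SiH3:3])c1>>FC(F)(F)c1cccc([C@@:8]2([SiH3:3])[CH:2]=[CH:1][CH:7]=[CH:6]2)c1`. As drawn, from left to right, this step is a [1,5]-sigmatropic shift of a silyl group around a cyclopentadiene ring. As drawn, Si3-C8 forms and Si3-C6 breaks. C6-C7 and C2-C1 each rise to a double bond, and C8-C2 and C1-C7 each drop to a single bond.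

How high is the saddle point between these two structures? How far does the figure quoted for it depend on the kind of energy chosen, and on the point from which the count begins?

A convention has to come before any figure: unless something else is named, an energy here is an electronic energy at ωB97M-V/def2-TZVP on geometries from B3LYP-D3(BJ)/def2-SVP in the gas phase, and a barrier is counted from the reactant at its lowest located minimum. On that footing, the saddle point stands at a 14.6 kcal/mol barrier in electronic energy above the reactant at its lowest located minimum at ωB97M-V/def2-TZVP//B3LYP-D3(BJ)/def2-SVP in the gas phase.

The vibrational terms come next. Zero-point energy is the vibrational energy that a molecule retains even in its lowest vibrational state. With this term included, the calculation places the saddle point at a 14.3 kcal/mol barrier in electronic energy with zero-point energy above the reactant at its lowest located minimum at ωB97M-V/def2-TZVP//B3LYP-D3(BJ)/def2-SVP in the gas phase. Expressed as a shift, going from electronic energy to electronic energy with zero-point energy at B3LYP-D3(BJ)/def2-SVP in the gas phase moves the barrier, counted from the reactant at its lowest located minimum, by 0.3 kcal/mol, which counts as about the same. The next kind of energy gives a 13.9 kcal/mol barrier in enthalpy above the reactant at its lowest located minimum at ωB97M-V/def2-TZVP//B3LYP-D3(BJ)/def2-SVP in the gas phase. Moving on to the free energy, the step has a 14.5 kcal/mol barrier in free energy (harmonic, 1 atm) above the reactant at its lowest located minimum at ωB97M-V/def2-TZVP//B3LYP-D3(BJ)/def2-SVP in the gas phase. A different treatment of the low modes brings a 14.6 kcal/mol barrier in free energy (low modes after Grimme, 1 atm) above the reactant at its lowest located minimum at ωB97M-V/def2-TZVP//B3LYP-D3(BJ)/def2-SVP in the gas phase. The standard state is the remaining term, and with the harmonic treatment its change brings a 14.5 kcal/mol barrier in free energy (harmonic, 1 M) above the reactant at its lowest located minimum at ωB97M-V/def2-TZVP//B3LYP-D3(BJ)/def2-SVP in the gas phase. The same change of standard state, applied with the other treatment of the low modes, brings a 14.6 kcal/mol barrier in free energy (low modes after Grimme, 1 M) above the reactant at its lowest located minimum at ωB97M-V/def2-TZVP//B3LYP-D3(BJ)/def2-SVP in the gas phase.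

That leaves the starting point of the count. Every figure so far begins at the reactant at its lowest located minimum. The minimum at the reactant end of the path is a starting point of its own, and the count from there comes to a 14.6 kcal/mol barrier in electronic energy above the minimum at the reactant end of the path at ωB97M-V/def2-TZVP//B3LYP-D3(BJ)/def2-SVP in the gas phase.

The step ends with a 5.5 kcal/mol reaction energy in electronic energy between the minima at the two ends of the path at ωB97M-V/def2-TZVP//B3LYP-D3(BJ)/def2-SVP in the gas phase. The calculation also reports a 7.7 kcal/mol reaction energy in electronic energy between the minima at the two ends of the path at B3LYP-D3(BJ)/def2-SVP in the gas phase.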